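Here is the step on the board today: `C=C/[CH:9]=[N+:8](/C)[O-:6].O=[N+]([O-])[C:1]1=[CH:3]CCC1>>C=C[C@@H:9]1[N:8](C)[O:6][C@@:1]2([N+](=O)[O-])CCC[C@@H:3]12`. Start with what sits on the reacting atoms, because you can read all of that off the drawing. What does C9 carry? A vinyl group and a hydrogen, and it is double-bonded to N8. What does N8 carry? A methyl group and O6, with a formal plus on N8 and a formal minus on O6. Now the other partner, which is a ring of five carbons. C1 and C3 are the two ring atoms joined by the double bond. What does C1 carry? The nitro group. And C3? A single hydrogen.

The step drawn here, read from left to right, is a 1,3-dipolar cycloaddition of a nitrone to an alkene. The ring that holds the reacting double bond sits under the dipole's middle atom, and the group on that ring's reacting carbon points away from that atom.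

Now you can name the bonds. Two bonds form, C9-C3 and O6-C1. C9-N8 drops to a single bond, and C3-C1 drops to a single bond. Read the right-hand side and you see what that builds: C9, N8, O6, C1 and C3 make up a new ring of five atoms, and it shares C1-C3 with the ring of five carbons. The vinyl group stays on C9, the methyl group stays on N8, and C1 now holds both O6 and the nitro group.

Two conventions for the path. Throughout, energies are given in electronic energy at B3LYP-D3(BJ)/def2-SVP in the gas phase and a barrier is counted from the complex of the two partners, unless something else is named. In the same way, by bond order is meant the Wiberg bond order in the IAO basis, by charge the IAO charge.

So walk along the path with me. Where does the transition state lie? 46% of the stretch of the path in which the bonds change lies before the transition state. Look there at C9 and C3, and at O6 and C1: 46% into the stretch of the path in which the bonds change, the electronic energy at B3LYP-D3(BJ)/def2-SVP in the gas phase stands at 19.6 kcal/mol above the complex of the two partners; C9-C3 is 2.04 Å long (bond order 0.49), O6-C1 is 2.11 Å long (0.34). The climb to that saddle point comes out as a 19.6 kcal/mol barrier at B3LYP-D3(BJ)/def2-SVP in the gas phase, in electronic energy, above the complex of the two partners. Right beside it stands a 22.3 kcal/mol barrier at ωB97M-V/def2-TZVP//B3LYP-D3(BJ)/def2-SVP in the gas phase, in electronic energy, above the complex of the two partners.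

Is that saddle point early or late? Early or late is judged here by the bond orders: on average the two forming bonds have come 42% of their way at the transition state (early under 40%, late over 60%), which makes it central; the place on the way, in per cent of the stretch, is a second measure. Do C9-C3 and O6-C1 change together, or one after the other? Along the path C9-C3 changes before O6-C1. And at the saddle point itself, which of the two stands further along? C9-C3 is further along than O6-C1 at the transition state. The path runs in one stage.

Now look again at O6-C1 and C9-C3, past the transition state: 97% into the stretch of the path in which the bonds change, the electronic energy at B3LYP-D3(BJ)/def2-SVP in the gas phase stands at 7.0 kcal/mol below the complex of the two partners; C9-C3 is 1.58 Å long (bond order 0.94), O6-C1 is 1.51 Å long (0.90). From the point at 97% of that stretch the energy has 14.1 kcal/mol yet to fall to the minimum at the product end of the path. The step as a whole comes out with a -21.1 kcal/mol reaction energy at B3LYP-D3(BJ)/def2-SVP in the gas phase, in electronic energy, between the minima at the two ends of the path. With the geometries unchanged, a better level, ωB97M-V/def2-TZVP, gives this step a reaction energy of -31.5 kcal/mol.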